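Start with what you can read off the structures as drawn, group by group: `FC(F)[CH2:5][OH:4].C[CH:6]=[O:7]>>FC(F)[CH:5]=[O:4].C[CH2:6][OH:7]`. The step drawn here, read from left to right, is an uncatalysed transfer of two hydrogens from an alcohol to a carbonyl group.

What do you have on the left? The alcohol `[OH:4][CH2:5]C(F)F` has its hydroxyl group on C5, and that group is made of O4 and H4. C5 also carries two hydrogens, one of them named H5. Its remaining bond joins it to a carbon that bears two fluorine atoms and one hydrogen. That carbon is no reacting atom, and it keeps all its bonds.

And the partner? The aldehyde `C[CH:6]=[O:7]` has its carbonyl group at C6 and O7. C6 bears a methyl group and one hydrogen, and O7 has only its double bond to C6.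

Which bonds have to change? Follow the two named hydrogens through the arrow. H5 is bonded to C5 on the left and to C6 on the right: H5-C5 breaks and H5-C6 forms. H4 is bonded to O4 on the left and to O7 on the right: O4-H4 breaks and H4-O7 forms. You count two bonds that break and two that form, all four of them bonds to hydrogen. H5 belongs to a carbon on both sides of the arrow, H4 to an oxygen on both sides.

What about the two carbon-oxygen bonds? C5-O4 rises to a double bond, and C6-O7 drops to a single bond.

What is new on the right? In `[O:4]=[CH:5]C(F)F`, C5 now bears a carbonyl oxygen, O4, with one hydrogen beside it. In `C[CH2:6][OH:7]`, C6 now bears two hydrogens, the former H5 among them, and a hydroxyl group made of O7 and the former H4.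

Counted from the separated molecules; in this class two molecules meet at the saddle point; all at B3LYP-D3(BJ)/def2-SVP, geometries and harmonic frequencies too, as ideal gases at 298.15 K and 1 atm each. Added here are the changes in zero-point energy and thermal enthalpy and the entropy term, which is minus the temperature times the change in entropy. 23.6 kcal/mol in electronic energy, 32.9 kcal/mol in free energy: a correction of +9.3 kcal/mol. The entropy term alone comes to +12.7 kcal/mol: at the saddle point two molecules move as one unit, and free motion has turned into vibration. In the 91 reactions counted for this class the median correction is +9.7 kcal/mol, four in five from +8.9 kcal/mol to +10.4 kcal/mol; here it lies inside that range. What to try on a further reaction of the class: add 9.7 kcal/mol, allow a margin of 0.8 kcal/mol; at least four cases in five stayed inside that. Here: 33.3 kcal/mol by the sum, 32.9 kcal/mol by the calculation: 0.4 kcal/mol apart, inside the margin.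

How often such an estimate holds was counted on some computed cases of the class; for further cases it may hold less often.

This step's electronic barrier is better taken from ωB97M-V/def2-TZVP, which on the same geometries gives 32.9 kcal/mol.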